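`CO[C:3]1=[N:7][C@H:2](C2OCCO2)[CH2:9]1>>CO[C:3](/[N:7]=[CH:2]/C1OCCO1)=[CH2:9]`

`CO[C:3]1=[N:7][C@@H:2](c2cccnc2)[CH2:9]1>>CO[C:3](/[N:7]=[CH:2]/c1cccnc1)=[CH2:9]`

Taken from left to right as drawn, the one reaction is a four-electron ring opening of a 1-azetine and so is the other.

The 1,3-dioxolan-2-yl member carries a 1,3-dioxolan-2-yl group on C2, and the 3-pyridyl member carries a 3-pyridyl group on that same carbon; this group is the one change between the two structures. On the left-hand side of each reaction stands a four-membered ring made of C3, N7, C2 and C9, with a double bond between C3 and N7 and with C9 as a ring methylene joined to both C2 and C3. On the right-hand side stands an open chain: C9 is now a methylene end, and the chain runs from it through C3 and N7 to C2. In both members C9-C2 breaks, and this is the one bond drawn as gone. C9-C3 rises to a double bond, N7-C2 rises to a double bond, and C3-N7 drops to a single bond. The changed group sits directly on C2, an atom whose bonds change: on the left C2 is a carbon of the four-membered ring, and on the right it is the chain end that carries the double bond to N7.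

Neither the kind of energy nor the medium changes: each number is an electronic reaction energy in the gas phase; which member has the lower, that is the more negative, reaction energy is said only for differences above 1.0 kcal/mol; the four numbers rest on the structures optimised at B3LYP-D3(BJ)/def2-SVP; a reaction energy is, for both members, the difference between the reactant and the product, each at its lowest located minimum, left-hand side subtracted from right-hand side.

The 1,3-dioxolan-2-yl member has a reaction energy of 4.0 kcal/mol at B3LYP/def2-SVP, the 3-pyridyl member one of -6.3 kcal/mol; the 3-pyridyl member's reaction energy is the lower of the two, by 10.3 kcal/mol.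

Taken at B3LYP-D3(BJ)/def2-SVP, the reaction energy is 4.5 kcal/mol in the 1,3-dioxolan-2-yl member's case and -5.7 kcal/mol in the 3-pyridyl member's; the difference comes to 10.2 kcal/mol, and the lower value belongs to the 3-pyridyl member.

The difference, the 3-pyridyl member's reaction energy less the 1,3-dioxolan-2-yl member's, is itself a reaction energy: that of a formal exchange, the 3-pyridyl member's reaction run forwards and the 1,3-dioxolan-2-yl member's run backwards.

The shifts from B3LYP/def2-SVP to B3LYP-D3(BJ)/def2-SVP are +0.5 kcal/mol (the 1,3-dioxolan-2-yl member) and +0.6 kcal/mol (the 3-pyridyl member); the difference reads -10.3 kcal/mol at B3LYP/def2-SVP and -10.2 kcal/mol at B3LYP-D3(BJ)/def2-SVP and so changes by 0.1 kcal/mol.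

From 336 reactions of this class 399 pairs were formed and counted: this change of level shifts a reaction energy by 1.0 kcal/mol and the difference within a pair by 0.3 kcal/mol, median sizes; in eight pairs out of ten the difference changes by at most 0.7 kcal/mol; a lower member is named at B3LYP/def2-SVP in 312 pairs; at B3LYP-D3(BJ)/def2-SVP that member stays lower in 297, gives way in 1, and the call is too close in 14; this pair was itself counted.

For one more pair from the class, estimate the difference at B3LYP-D3(BJ)/def2-SVP by the one at B3LYP/def2-SVP; eight times out of ten the two lie within 0.7 kcal/mol; of the 312 ranked pairs the ranking survives in 297; single reaction energies are shifted at least twice as much, 1.0 kcal/mol against 0.3 kcal/mol in the median; whether either level is right in itself, these counts do not say.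

This pair's own difference changes by 0.1 kcal/mol between the two settings, within the rule's 0.7 kcal/mol; and the 3-pyridyl member keeps the lower reaction energy from B3LYP/def2-SVP to B3LYP-D3(BJ)/def2-SVP.

How often such an estimate holds was counted on some computed cases of the class; for further cases it may hold less often.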